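In `[CH:4]#[N+:1][NH-:9].CCO[C:8](C)=[CH2:3]>>CCO[C@@:8]1(C)[NH:9][N:1]=[CH:4][CH2:3]1`, the left partner is an open chain of three heavy atoms: C4 carries one hydrogen and a triple bond to N1, N1 bears the positive charge, and N9 carries one hydrogen and the negative charge. In the alkene, C3 is a methylene end, while C8 carries a methyl group and an ethoxy group joined through its oxygen. As drawn, from left to right, this step is a 1,3-dipolar cycloaddition of a nitrile imine to an alkene. The new bonds are C4-C3 and N9-C8. C3-C8 drops to a single bond, and C4-N1, drawn triple in the reactant, is drawn double in the product. The product `CCO[C@:8]1(C)[CH2:3][CH:4]=[N:1][NH:9]1` has a new five-membered ring with both formal charges gone, and C8 is a stereocentre bearing the methyl group, the ethoxy group, N9 and C3. Both barriers are electronic energies in the gas phase, counted from the separated molecules, on geometries from B3LYP-D3(BJ)/def2-SVP. This step's barrier is 11.4 kcal/mol at M06-2X/def2-TZVP and 10.1 kcal/mol at ωB97M-V/def2-TZVP: it moves by -1.3 kcal/mol. In its class, 175 steps computed alike, the same change comes to -1.2 kcal/mol in the median and to between -1.7 kcal/mol and -0.7 kcal/mol in eight of ten: this step lies inside that span. What carries over to a next step computed alike is the barrier at M06-2X/def2-TZVP plus the class's median, with an allowance of 0.5 kcal/mol, as an estimate of the barrier at ωB97M-V/def2-TZVP: it held in eight of ten or more of these steps. If nothing is added, this step's barrier at M06-2X/def2-TZVP is 1.3 kcal/mol off the one at ωB97M-V/def2-TZVP; once the median is added the distance is 0.1 kcal/mol (the sum: 10.2 kcal/mol): within the allowance. This step is itself among the 175 steps counted.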